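Methyl, hydroxyl and amino groups stand on or next to the reacting atoms of `C[N:5](O)[CH2:8][C:6](N)(O)[OH:7]>>C[N:5](O)[C:6](N)(O)[CH2:8][OH:7]`. The class of this step gathers steps that start from one molecule, drawn from two public data sets and recomputed alike, in each of which, as here, a carbon-nitrogen bond forms, a carbon-oxygen bond forms, a carbon-nitrogen bond breaks and a carbon-oxygen bond breaks. Of a structure only the changing bonds, and which of them have an atom in common, decide on membership; 10 non-hydrogen atoms is the largest member's size. The reactant `C[N:5](O)[CH2:8][C:6](N)(O)[OH:7]` is an open-chain molecule in which N5 carries a methyl group, a hydroxyl group and the methylene carbon C8. C8 is joined to C6, a carbon with four single bonds: one to C8, one to an amino group and two to hydroxyl groups, the oxygen of one of these being O7. C8 bears two hydrogens and O7 bears one. N5 and O7 stand on neighbouring carbons, one on C8 and the other on C6, and they exchange places in this step. C8-N5 breaks and C6-O7 breaks. C6-N5 forms and C8-O7 forms. At the saddle point N5, C6, O7 and C8 form a ring of four atoms. New in the product `C[N:5](O)[C:6](N)(O)[CH2:8][OH:7]` is a C6 that bears N5, an amino group, a hydroxyl group and C8, and a C8 that bears O7 as the hydroxyl oxygen of a hydroxymethyl end. The geometries come from B3LYP-D3(BJ)/def2-SVP; the barriers, electronic energies in the gas phase, count from the minimum at the reactant end of the path. This step's barrier reads 97.0 kcal/mol at M06-2X/def2-TZVP and 94.9 kcal/mol at ωB97M-V/def2-TZVP, a move by -2.1 kcal/mol. Eight of ten of the 107 steps of its class computed alike show a move between -3.6 kcal/mol and -0.8 kcal/mol, with a median of -2.1 kcal/mol: this step lies inside that span. What carries over to a next step computed alike is the barrier at M06-2X/def2-TZVP plus the class's median, with an allowance of 1.5 kcal/mol, as an estimate of the barrier at ωB97M-V/def2-TZVP: in the class itself that held for eight of ten or more of the steps. Taken as it is, this step's barrier at M06-2X/def2-TZVP misses the one at ωB97M-V/def2-TZVP by 2.1 kcal/mol; adding the median gives 94.9 kcal/mol and leaves 0.0 kcal/mol: within the allowance. This step is itself among the 107 steps counted.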